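`C[C:4]([CH3:8])=[CH:2][C-:7](C)[N+:1]#[C:5]C#N`

Two methyl groups sit on C4 in `C[C:4]([CH3:8])=[CH:2][C-:7](C)[N+:1]#[C:5]C#N`, and one of them is C8, which carries H8. C4 is double-bonded to C2, a carbon with one hydrogen. C2 is joined to C7, which has a methyl group and the formal negative charge. C7 is bonded to N1, which has the formal positive charge and a triple bond to C5, and C5 carries the cyano group.

The product is `C[C:4](=[CH2:8])/[CH:2]=[C:7](C)\[N:1]=[CH:5]\C#N`. The former H8 stands on C5 there, and C8 has become a methylene end. The H8-C8 bond breaks and the H8-C5 bond forms. C8-C4 rises to a double bond, C4-C2 drops to a single bond, C2-C7 rises to a double bond and N1-C5 drops from a triple to a double bond. As drawn, from left to right, this step is a [1,6] shift of hydrogen from a methyl group, cis to the dipole on the far carbon of the vinyl group, to the nitrile carbon of a C-vinyl nitrile ylide, giving a 2-azatriene.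

Where was the saddle point found? The saddle point and the minima on both sides were optimised at B3LYP-D3(BJ)/def2-SVP, and each other level here is a single point on those structures. The setting, unless another is named: electronic energy, B3LYP-D3(BJ)/def2-SVP, the gas phase, with a barrier measured from the reactant at its lowest located minimum. How high is the barrier, and how far does its value differ from level to level?

What does each single point do to the barrier, set against the geometry's own level? The first two levels share one functional and differ in basis set. With B3LYP-D3(BJ)/def2-SVP as the reference, PBE0-D3(BJ)/def2-SVP//B3LYP-D3(BJ)/def2-SVP gives a barrier, counted from the reactant at its lowest located minimum, that is 1.6 kcal/mol lower, in electronic energy in the gas phase. Its partner comes next: with B3LYP-D3(BJ)/def2-SVP as the reference, PBE0-D3(BJ)/def2-TZVP//B3LYP-D3(BJ)/def2-SVP moves the barrier, counted from the reactant at its lowest located minimum, by no more than 0.8 kcal/mol, in electronic energy in the gas phase: the two values count as about the same.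

Another two levels form a second such pair. With B3LYP-D3(BJ)/def2-SVP as the reference, ωB97X-D/6-311+G(d,p)//B3LYP-D3(BJ)/def2-SVP gives a barrier, counted from the reactant at its lowest located minimum, that is 2.4 kcal/mol higher, in electronic energy in the gas phase. For its partner, with B3LYP-D3(BJ)/def2-SVP as the reference, ωB97X-D/def2-TZVP//B3LYP-D3(BJ)/def2-SVP gives a barrier, counted from the reactant at its lowest located minimum, that is 2.9 kcal/mol higher, in electronic energy in the gas phase.

One level remains, with a functional of its own. With B3LYP-D3(BJ)/def2-SVP as the reference, M06-2X/def2-TZVP//B3LYP-D3(BJ)/def2-SVP gives a barrier, counted from the reactant at its lowest located minimum, that is 4.2 kcal/mol higher, in electronic energy in the gas phase.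

How high is the barrier itself, level by level? The geometry's own level has a barrier of 13.2 kcal/mol at B3LYP-D3(BJ)/def2-SVP in the gas phase, in electronic energy, above the reactant at its lowest located minimum. The first single point brings a barrier of 11.6 kcal/mol at PBE0-D3(BJ)/def2-SVP//B3LYP-D3(BJ)/def2-SVP in the gas phase, in electronic energy, above the reactant at its lowest located minimum. Its partner brings a barrier of 12.4 kcal/mol at PBE0-D3(BJ)/def2-TZVP//B3LYP-D3(BJ)/def2-SVP in the gas phase, in electronic energy, above the reactant at its lowest located minimum. The second pair opens with a barrier of 15.6 kcal/mol at ωB97X-D/6-311+G(d,p)//B3LYP-D3(BJ)/def2-SVP in the gas phase, in electronic energy, above the reactant at its lowest located minimum. Its partner has a barrier of 16.1 kcal/mol at ωB97X-D/def2-TZVP//B3LYP-D3(BJ)/def2-SVP in the gas phase, in electronic energy, above the reactant at its lowest located minimum. The remaining level yields a barrier of 17.4 kcal/mol at M06-2X/def2-TZVP//B3LYP-D3(BJ)/def2-SVP in the gas phase, in electronic energy, above the reactant at its lowest located minimum.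

How does the product stand against the reactant, in the same order of levels? The geometry's own level has a reaction energy of -19.8 kcal/mol at B3LYP-D3(BJ)/def2-SVP in the gas phase, in electronic energy, between the reactant and the product, each at its lowest located minimum. The first single point brings a reaction energy of -19.5 kcal/mol at PBE0-D3(BJ)/def2-SVP//B3LYP-D3(BJ)/def2-SVP in the gas phase, in electronic energy, between the reactant and the product, each at its lowest located minimum. Its partner brings a reaction energy of -20.4 kcal/mol at PBE0-D3(BJ)/def2-TZVP//B3LYP-D3(BJ)/def2-SVP in the gas phase, in electronic energy, between the reactant and the product, each at its lowest located minimum. The second pair opens with a reaction energy of -20.8 kcal/mol at ωB97X-D/6-311+G(d,p)//B3LYP-D3(BJ)/def2-SVP in the gas phase, in electronic energy, between the reactant and the product, each at its lowest located minimum. Its partner has a reaction energy of -20.3 kcal/mol at ωB97X-D/def2-TZVP//B3LYP-D3(BJ)/def2-SVP in the gas phase, in electronic energy, between the reactant and the product, each at its lowest located minimum. The remaining level yields a reaction energy of -22.1 kcal/mol at M06-2X/def2-TZVP//B3LYP-D3(BJ)/def2-SVP in the gas phase, in electronic energy, between the reactant and the product, each at its lowest located minimum.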